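`CC[C:6]#[CH:5].Cl[B:4](Cl)[Cl:8]`

What does this step make of its two molecules, and what is the reaction energy between its two sides? The triple bond of the alkyne joins C5, which carries a hydrogen, to C6, which carries an ethyl group, and B4 of boron trichloride carries three chlorine atoms, Cl8 among them, in the step as drawn: `CC[C:6]#[CH:5].Cl[B:4](Cl)[Cl:8]>>CC/[C:6](=[CH:5]/[Cl:8])[B:4](Cl)Cl`. The step drawn here, read from left to right, is a haloboration of an alkyne, boron and the halogen adding to one side over four centres. The alkyne has four carbons and its triple bond stands at the chain end, with C5 as the terminal carbon; boron has no fourth neighbour on this side. The right side holds a single molecule, a chloroalkene with a dichloroboryl group. Two bonds are new there: C6-B4 links the ethyl-bearing carbon to boron, and C5-Cl8 links the terminal carbon to the chlorine atom taken from boron. One bond is gone, B4-Cl8. C6-C5, a triple bond on the left, stands as a double bond on the right. Across that double bond B4 and Cl8 are drawn cis, which places the ethyl group cis to the hydrogen on C5. A single level serves throughout, B3LYP-D3(BJ)/def2-SVP in the gas phase, for geometries and harmonic frequencies too; each reaction energy is the difference between the separate, relaxed molecules of the two sides: what the product side has, less what the reactant side has; in this class two molecules become one; each species counts as an ideal gas at 1 atm, 298.15 K. In electronic energy the reaction energy is -18.8 kcal/mol, in free energy -5.2 kcal/mol: this step's correction comes to +13.6 kcal/mol. +11.2 kcal/mol is the entropy term by itself: two freely moving molecules have become one, which trades translation and rotation for vibration; beside the entropy term stands +2.4 kcal/mol of zero-point energy and thermal enthalpy. Over all 22,021 computed steps in which two molecules become one, whatever their class, none larger than 28 non-hydrogen atoms, the correction has a median of +18.1 kcal/mol, and four in five lie between +16.1 kcal/mol and +19.7 kcal/mol; a step of an unknown class can go by this: add 18.1 kcal/mol to its electronic reaction energy, give or take 2.0 kcal/mol. That margin comes from the classes counted, most of them cycloadditions, and does not hold for every class: many steps that join two molecules add only about 15 kcal/mol. Set apart as this class, 62 counted steps show a median correction of +13.7 kcal/mol, with +12.6 kcal/mol to +14.6 kcal/mol for four in five; this step's own correction lies inside that range. The finer rule puts the reaction energy in free energy of a further step of the class at its electronic reaction energy plus 13.7 kcal/mol, margin 1.1 kcal/mol, as far as that range reaches from the median; a margin here is on the correction alone, not on the reaction energy's own accuracy. On this step, by the count of molecules alone, -18.8 kcal/mol plus 18.1 kcal/mol gives -0.7 kcal/mol, 4.5 kcal/mol from the computed -5.2 kcal/mol: outside the count's margin of 2.0 kcal/mol. By the class's median, -18.8 kcal/mol plus 13.7 kcal/mol, the estimate for this step is -5.1 kcal/mol: a gap of 0.1 kcal/mol to the computed -5.2 kcal/mol, inside the class's margin of 1.1 kcal/mol; here the class's rule comes nearer.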